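Which hydrogen does the oxygen on selenium take when the carbon-selenium bond of this cyclopentane breaks: the single methine hydrogen of the isopropyl group, or a methylene hydrogen of the ring? The starting structure is `C[CH:3](C)[C:4]1([Se@@:2](C)=[O:6])CCCC1`. The molecule is built on a five-membered ring of carbon atoms. One ring carbon, C4, carries the isopropyl group, joined through its methine carbon C3, and the selenium atom Se2, which bears a methyl group and the oxygen O6. Hydrogens stand on the carbons next to C4, and two kinds are at issue here.

On the methine hydrogen path, the reaction as drawn is `C[CH:3](C)[C:4]1([Se@@:2](C)=[O:6])CCCC1>>C[C:3](C)=[C:4]1CCCC1.C[Se:2][OH:6]`. H3 passes from C3 to O6: H3-O6 forms, H3-C3 breaks and C4-Se2 breaks, Se2-O6 drops to a single bond, and C3-C4 rises to a double bond. That double bond stands outside the ring of `CC(C)=C1CCCC1`.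

On the methylene hydrogen path, the drawing is `CC(C)[C:4]1([Se@:2](C)=[O:6])CCC[CH2:7]1>>CC(C)[C:4]1=[CH:7]CCC1.C[Se:2][OH:6]`. Its starting molecule, with its own labels, is `CC(C)[C:4]1([Se@:2](C)=[O:6])CCC[CH2:7]1`, and here H7 stands on the ring carbon C7, a neighbour of C4. This molecule is drawn as the mirror image of the first starting structure, but either enantiomer can take either path. H7-O6 forms, H7-C7 breaks and C4-Se2 breaks, Se2-O6 drops to a single bond, and C7-C4 rises to a double bond. That double bond stands inside the ring of `CC(C)[C:4]1=[CH:7]CCC1`. C4 ends in the double bond on both paths; its partner there is C3 on one and C7 on the other. Both paths leave the same selenium fragment, `C[Se]O`.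

Three questions stay open. How far have the changing bonds come at each transition state? What barrier does each path have? And how do the two transition states compare?

Throughout, bond orders are Wiberg bond orders in the IAO basis, at B3LYP-D3(BJ)/def2-SVP. Start with the route through C3. The optimised structure has 1.37 Å for H3-O6 and 1.26 Å for H3-C3 and 2.60 Å for C4-Se2 at the transition state of the methine hydrogen path. As for the two bonds to the migrating hydrogen, H3-C3 and H3-O6 are about equally far along at the transition state of the methine hydrogen path.

The route through C7 puts its own hydrogen in play. There the computed structure has 1.36 Å for H7-O6 and 1.27 Å for H7-C7 and 2.63 Å for C4-Se2 at the transition state of the methylene hydrogen path. At the transition state of the methylene hydrogen path, H7-C7 and H7-O6 are about equally far along.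

Now the heights. Energies are given in electronic energy at ωB97M-V/def2-TZVP//B3LYP-D3(BJ)/def2-SVP in the gas phase and a barrier is counted from the reactant at its lowest located minimum, unless something else is named. From the methylene hydrogen path to the methine hydrogen path the barrier in electronic energy above the reactant at its lowest located minimum at ωB97M-V/def2-TZVP//B3LYP-D3(BJ)/def2-SVP in the gas phase goes up by 2.4 kcal/mol, from 23.9 kcal/mol to 26.3 kcal/mol. Set against each other, the methylene hydrogen path is favoured over the methine hydrogen path, of the paths computed.

How do the two saddle points compare in structure? The two paths are about the same in the C4-Se2 distance, the mean share of their change in bond order that the three forming and breaking bonds have made and the synchronicity, all at the transition state. And where does each stand along its path? The transition state is central in both paths.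

The two alkenes differ in where the double bond stands. The reaction energy in electronic energy between the separate, relaxed molecules of the two sides at ωB97M-V/def2-TZVP//B3LYP-D3(BJ)/def2-SVP in the gas phase on the methylene hydrogen path, -0.2 kcal/mol, and that on the methine hydrogen path, -0.5 kcal/mol, are about the same. One last pair of barriers remains to be placed beside these: the barrier in electronic energy above the reactant at its lowest located minimum at B3LYP-D3(BJ)/def2-SVP in the gas phase on the methylene hydrogen path, 15.4 kcal/mol, is lower than that on the methine hydrogen path, 17.7 kcal/mol.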